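Student: For `CN=[C:5]=[N:1]Cc1ccccc1.C[C:7](=[O:2])[OH:9]>>C/N=[C:5](/[NH:1]Cc1ccccc1)[O:2][C:7](C)=[O:9]`, how far along its path does the saddle point lie, and where does that put this step among steps of its kind?

Tutor: Start with the bonds that have to be made and broken. N1-H9 has to form, C5-O2 has to form, and O9-H9 has to break. That makes two new bonds and one lost bond, and they involve five named atoms: N1, H9, C5, O2 and O9.

As drawn, from left to right, this step is an addition of a carboxylic acid to a carbodiimide over a ring of six, giving the O-acylisourea.

Now take the molecules one at a time. One molecule is `CN=[C:5]=[N:1]Cc1ccccc1`, the carbodiimide. It has a chain of nitrogen, carbon and nitrogen, with C5 in the middle and a double bond to each nitrogen. C5 carries no hydrogen and no carbon: its two neighbours are those two nitrogens. N1 is one of them, and it bears a benzyl group, a methylene carbon joined to a benzene ring. The other nitrogen has no label and bears a methyl group. Neither nitrogen carries a hydrogen in this molecule.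

The other molecule is `C[C:7](=[O:2])[OH:9]`, acetic acid. Its C7 bears a methyl group, is joined to O2 by a double bond and is joined to O9 by a single bond. O9 bears H9, the acid's one hydrogen on oxygen.

Now read across the arrow. H9 leaves O9 and ends on N1, as the new N-H bond. O2, the doubly bonded oxygen of the acid, becomes joined to C5. The two new bonds therefore end at neighbouring atoms of the carbodiimide, one on N1 and one on C5. Three further bonds differ between the drawings. N1-C5 drops to a single bond, O2-C7 drops to a single bond, and C7-O9 rises to a double bond.

The product is `C/N=[C:5](/[NH:1]Cc1ccccc1)[O:2][C:7](C)=[O:9]`. In it, C5 bears O2, N1 and the unlabelled nitrogen, and it keeps its double bond to that nitrogen, which still bears its methyl group. N1 bears the former H9 and the benzyl group. O2 links C5 to C7, and C7 keeps its methyl group, with O9 as its doubly bonded oxygen. The two oxygens of the acid have thus traded places as drawn.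

How far a bond has come means the share that it has made of its change in Wiberg bond order between the path's two ends; energies are electronic, at B3LYP-D3(BJ)/def2-SVP, in the gas phase, counted from the complex of the two partners.

15.4 kcal/mol is the barrier, -5.5 kcal/mol the reaction energy.

At the saddle point N1-H9 measures 1.15 Å (bond order 0.58), C5-O2 measures 2.11 Å (bond order 0.22) and O9-H9 measures 1.37 Å (bond order 0.29).

50%: so far, on the mean, the three forming and breaking bonds have come at the saddle point; over 47 steps of the class, computed alike, the median is 48%, and the middle eight tenths run from 43% to 51%: this step lies at the upper edge of that span, within a point of its end.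

These steps split at their median reaction energy, -5.9 kcal/mol: the more downhill half has its saddle points at a median of 47%, the other half at 50%: in this class the bonds have come less far at the saddle points of the more downhill steps; this step is of the less downhill half.

Three classes computed alike, in the order of their median reaction energies, each with that median and with the median of how far the bonds have come at its saddle points: 40 steps of the kind an addition of a singlet carbene to an alkene (cyclopropanation): -47.4 kcal/mol, 34%; 375 steps of the kind a Diels-Alder reaction of a 2-pyrone with an alkyne: -32.2 kcal/mol, 33%; this step's own class, 47 steps: -5.9 kcal/mol, 48%.

In this step's class the bonds have come within 5 points of the class's median in eight of ten or more of the steps: so much to allow for on a next step of the class; less far the more downhill that next step is.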